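`FC(F)(F)C(F)(F)[C:5]#[C:6][CH2:1][O:4][CH:2]=[CH2:8]`

Student: When somebody quotes the barrier of this rearrangement, which number is meant?

Tutor: Look at the ring of atoms in which the bonds change. Start at C1, go to O4, then C2, C8, C5 and C6, and back to C1: six atoms, and they form the ring of the transition state. In the reactant `FC(F)(F)C(F)(F)[C:5]#[C:6][CH2:1][O:4][CH:2]=[CH2:8]` the chain runs from the methylene carbon C1 through the ether oxygen O4 into the vinyl group, C2 and C8, while on the other side C1 is joined to the alkyne, C6 and C5, and C5 bears the perfluoroethyl group. The ends of this chain are C8 and C5. In the product `FC(F)(F)C(F)(F)[C:5]([CH2:8][CH:2]=[O:4])=[C:6]=[CH2:1]` the bond C8-C5 forms and the bond O4-C1 breaks. Around the ring every other bond shifts as well. C2-O4 rises to a double bond and gives the aldehyde. C1-C6 rises to a double bond. C8-C2 drops to a single bond. The triple bond C6-C5 is drawn as a double bond in the product, so C5, C6 and C1 make up an allene.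

One bond forms and one breaks, all in the same step. How high is the saddle point between the two structures? And does the answer stay the same when the way of computing the energy is changed while the geometries stay as they are?

An energy needs a convention, and it is this one: barriers are counted from the reactant at its lowest located minimum; unless something else is named they are given in electronic energy, in the gas phase, at ωB97M-V/def2-TZVP//B3LYP-D3(BJ)/def2-SVP. Under it the calculation finds a barrier in electronic energy above the reactant at its lowest located minimum at ωB97M-V/def2-TZVP//B3LYP-D3(BJ)/def2-SVP in the gas phase that comes to 27.9 kcal/mol.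

Now the same saddle point, seen through the other levels: keeping the structures of the saddle point and of the minima on both sides as B3LYP-D3(BJ)/def2-SVP gave them, the barrier in electronic energy above the reactant at its lowest located minimum in the gas phase is 24.1 kcal/mol at B3LYP-D3(BJ)/def2-SVP, 22.3 kcal/mol at B3LYP-D3(BJ)/6-31G(d), 22.8 kcal/mol at PBE0-D3(BJ)/def2-SVP, 27.4 kcal/mol at ωB97X-D/6-311+G(d,p) and 27.9 kcal/mol at ωB97M-V/def2-TZVP. You can take each against the level that made the geometries. With the other basis set, in electronic energy in the gas phase, the change from B3LYP-D3(BJ)/def2-SVP to B3LYP-D3(BJ)/6-31G(d)//B3LYP-D3(BJ)/def2-SVP lowers the barrier, counted from the reactant at its lowest located minimum, by 1.7 kcal/mol. With another functional, in electronic energy in the gas phase, the change from B3LYP-D3(BJ)/def2-SVP to PBE0-D3(BJ)/def2-SVP//B3LYP-D3(BJ)/def2-SVP lowers the barrier, counted from the reactant at its lowest located minimum, by 1.3 kcal/mol. For the next one, in electronic energy in the gas phase, the change from B3LYP-D3(BJ)/def2-SVP to ωB97X-D/6-311+G(d,p)//B3LYP-D3(BJ)/def2-SVP raises the barrier, counted from the reactant at its lowest located minimum, by 3.4 kcal/mol.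

What does a surrounding medium do to the number? For the first model of toluene, going from the gas phase to a conductor-like polarizable continuum model of toluene at B3LYP-D3(BJ)/def2-SVP, in electronic energy, moves the barrier, counted from the reactant at its lowest located minimum, by 0.5 kcal/mol, which counts as about the same. With the second model of that solvent, going from the gas phase to the SMD (solvation model based on density) continuum model of toluene at B3LYP-D3(BJ)/def2-SVP, in electronic energy, lowers the barrier, counted from the reactant at its lowest located minimum, by 1.1 kcal/mol. For acetonitrile, going from the gas phase to the SMD (solvation model based on density) continuum model of acetonitrile at B3LYP-D3(BJ)/def2-SVP, in electronic energy, lowers the barrier, counted from the reactant at its lowest located minimum, by 1.9 kcal/mol.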